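Let's start with the drawing and read it atom by atom: `F[C:7][F:5].CC(=O)N(C)[C:1]#[C:8]c1ccccc1>>CC(=O)N(C)[C:1]1=[C:8](c2ccccc2)[C@@:7]1(F)[F:5]`. What sits on the reacting atoms? On the left you have two molecules. The small one, `F[C]F`, is difluorocarbene: its carbon, C7, carries two fluorine atoms, F5 and one unlabelled, and nothing else, so it has exactly two bonds. The other one, `CC(=O)N(C)[C:1]#[C:8]c1ccccc1`, is an alkyne with a different group at each end of its triple bond. C1 carries a nitrogen, and that nitrogen bears a methyl group and an acetyl group, so the carbonyl carbon stands one atom away from C1. C8 carries a phenyl ring directly. Neither alkyne carbon carries a hydrogen. On the right stands a single molecule, `CC(=O)N(C)C1=C(c2ccccc2)C1(F)F`.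

As drawn, from left to right, this step is an addition of a singlet carbene to an alkyne (a cyclopropene forms).

What changes between the two sides? Two bonds form, C7-C1 and C7-C8, and both of them start from the same carbon. C7 ends up joined to each alkyne carbon, so a ring closes, and its members are C1, C8 and C7. The product's ring has three members, all of them carbon. And the old triple bond? C1-C8 is drawn as a triple bond on the left and as a double bond on the right, inside the ring.

What stays where it was? Walk around the product and you find every group again. The nitrogen with its methyl and acetyl groups is still on C1, and the phenyl ring is still on C8. Both fluorine atoms are still on C7, which now has four bonds, two to fluorine and two to carbon. Nothing leaves, and as drawn no bond breaks: every atom of the two molecules on the left stands in the one molecule on the right.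

The path was followed from the saddle point down to both ends. So here is the question for you: how far have C7-C1 and C7-C8 come at that saddle point?

Energies are electronic, at B3LYP-D3(BJ)/def2-SVP in the gas phase, counted from the complex of the two partners; how far a bond has come means the share made of its change in Wiberg bond order between the path's two ends. This step's barrier is 5.6 kcal/mol and its reaction energy -54.0 kcal/mol. The saddle point in numbers: C7-C1 2.02 Å (bond order 0.36) and C7-C8 2.48 Å (bond order 0.25). At the saddle point the two forming bonds have come 27% of their way on the mean; its class, 83 steps computed alike, has a median of 25%, with eight of ten from 19% to 36%: this step lies inside that span. These steps split at their median reaction energy, -66.5 kcal/mol: the more downhill half has its saddle points at a median of 25%, the other half at 28%: in this class the bonds have come less far at the saddle points of the more downhill steps; this step is of the less downhill half. Beside two other classes computed alike, from the most downhill on, each with its median reaction energy and the median of how far the bonds have come at its saddle points: this step's own class, 83 steps: -66.5 kcal/mol, 25%; 327 steps of the kind a retro-Diels-Alder loss of dinitrogen from a 3,6-dihydropyridazine to a diene: -31.5 kcal/mol, 39%; 108 steps of the kind a retro-Diels-Alder loss of an alkene from a bicyclooctadiene to an arene: -5.2 kcal/mol, 51%. In this step's class the bonds have come within 11 points of the class's median in eight of ten or more of the steps: so much to allow for on a next step of the class; less far the more downhill that next step is.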